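`CC(=O)/[C:7](C)=[S+:5]/[O-:3].CS[CH:6]=[CH2:9]`

I start with the ring: five reacting atoms, C7, S5 and O3 on one partner, C6 and C9 on the other. The reaction as drawn is `CC(=O)/[C:7](C)=[S+:5]/[O-:3].CS[CH:6]=[CH2:9]>>CS[C@H:6]1[C@@:7](C)(C(C)=O)[S:5][O:3][CH2:9]1`. As drawn, from left to right, this step is a 1,3-dipolar cycloaddition of a sulfine (a thiocarbonyl oxide) to an alkene. This sulfine has two forms, and this step starts from the one with the larger group on carbon across from the oxygen; its barrier and reaction energy count from that form alone.

Now I read the structures, one partner at a time. In the sulfine, C7 bears a methyl group and an acetyl group. S5 sits between C7 and O3, with a formal positive charge on S5 and a formal negative charge on O3. Each partner is neutral overall. In the alkene, C6 bears the methylthio group, and C9 is the methylene end.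

Next, the bonds. Two bonds form: C7-C6 and O3-C9. C7-S5 drops to a single bond. C6-C9 drops to a single bond. I read the ring of the product in order: C6, C7, S5, O3, C9, and back to C6. C7 keeps its methyl and acetyl groups, and the acetyl group stays outside the ring. C6 keeps the methylthio group. S5 and O3 carry no formal charge in the product. C6 and C7 are both stereocentres as drawn. The transition state on this path is endo, with the acetyl carbonyl group s-trans to the C7-S5 double bond. That settles what the drawing can tell me.

Now I need numbers, so I fix my terms. Unless something else is named, barriers are counted from the complex of the two partners and given in electronic energy, in the gas phase, at B3LYP-D3(BJ)/def2-SVP. And by bond order is meant the Wiberg bond order in the IAO basis, by charge the IAO charge.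

The atoms to watch are C7 and C6, and O3 and C9. 1% of the way along the stretch of the path in which the bonds change, the electronic energy at B3LYP-D3(BJ)/def2-SVP in the gas phase lies 7.0 kcal/mol above the complex of the two partners; C7-C6 measures 2.85 Å (bond order 0.03), O3-C9 measures 2.49 Å (0.07).

Where does the transition state lie? The transition state lies at 46% of the stretch of the path in which the bonds change.

How high is the climb to it? The calculation gives a barrier of 20.5 kcal/mol at B3LYP-D3(BJ)/def2-SVP in the gas phase, in electronic energy, above the complex of the two partners. Beside that stands a barrier of 30.2 kcal/mol at ωB97M-V/def2-TZVP//B3LYP-D3(BJ)/def2-SVP in the gas phase, in electronic energy, above the complex of the two partners.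

How far have the two forming bonds come at the transition state? The two forming bonds have made 40% of their change in bond order at the transition state, on average: by that measure (under 40% early, over 60% late) it is central; where it lies on the way, in per cent of the stretch, is another measure.

I note the shape of the path and commit to it. The path has a single stage.

I return to C7 and C6, and to O3 and C9. 98% of the way along the stretch of the path in which the bonds change, the electronic energy at B3LYP-D3(BJ)/def2-SVP in the gas phase lies 14.5 kcal/mol below the complex of the two partners; C7-C6 measures 1.76 Å (bond order 0.86), O3-C9 measures 1.44 Å (0.95). The path goes on beyond the point at 98% of that stretch: the energy there is still 12.0 kcal/mol above the minimum at the product end of the path. The step has a reaction energy of -26.5 kcal/mol at B3LYP-D3(BJ)/def2-SVP in the gas phase, in electronic energy, between the minima at the two ends of the path. Oxidised sulfur needs a larger basis than def2-SVP. B3LYP-D3(BJ)/def2-SVP puts this step's reaction energy too low: on the same geometries ωB97M-V/def2-TZVP gives -23.5 kcal/mol.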